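What sits on the atoms that react? One reactant is `C=[C:3]([NH2:9])[N:4](C)C`, in which C3 carries a methylene end by its double bond and two nitrogens by single bonds: a primary amino group and a dimethylamino group. The other reactant is `[C-:7]#[O+:1]`, a lone carbon C7 bonded to O1. Which of the two nitrogens changes partners? The drawings allow either. Channel 2 is `[C-:7]#[O+:1].C=[C:3](N(C)C)[NH2:9]>>C=[C:3](N(C)C)[C:7](=[O:1])[NH2:9]`. Here the primary amino nitrogen is N9: C7-C3 forms, C7-N9 forms and C3-N9 breaks, giving `C=C(C(N)=O)N(C)C`. Channel 1 is `[C-:7]#[O+:1].C=[C:3](N)[N:4](C)C>>C=[C:3](N)[C:7](=[O:1])[N:4](C)C`. Here the dimethylamino nitrogen is N4: C7-C3 forms, N4-C7 forms and N4-C3 breaks, giving `C=[C:3](N)[C:7](=[O:1])[N:4](C)C`. In each product C7 stands between C3 and the nitrogen that has changed partners. At each saddle point three of the four labelled atoms form a ring, and a bond that changes lies outside it.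

What can the drawings alone suggest about the two barriers? The forecaster reasoned that the nitrogen staying on C3 would have to carry the positive charge building there. It thought that the dimethylamino group would be the stronger donor for that task. It expected the bond from C3 to the dimethylamino nitrogen to be the more expensive one to stretch. It argued that two methyl groups on the migrating nitrogen would burden the tight three-centre arrangement near C7. The forecaster judged that the better nucleophilicity of the dimethylamino nitrogen would matter less than these terms. The forecaster expected that channel 2 would have the lower barrier, and it guessed a definite gap in that direction.

Unless something else is named, an energy here is an electronic energy at B3LYP-D3/TZVP in the gas phase, and a barrier is counted from the separate reactants, each as the data set optimised it on its own. The energies are the RGD1 data set's own, at B3LYP-D3/TZVP; the set assigned each saddle point to its reaction with a trained classifier and reports no path followed from any of them at a DFT level; bond orders and charges are ours, at B3LYP-D3(BJ)/def2-SVP on the data set's geometries.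

On the two barriers: the blind forecast that channel 2 would have the lower barrier does not hold: the barrier in electronic energy at B3LYP-D3/TZVP in the gas phase (above the separate reactants, each as the data set optimised it on its own) on channel 1, 65.1 kcal/mol, is lower than that on channel 2, 75.6 kcal/mol. The size of the gap comes next. The blind forecast of 3.0 kcal/mol for the gap by which channel 2 would lie below the other, both barriers taken in electronic energy at B3LYP-D3/TZVP in the gas phase (above the separate reactants, each as the data set optimised it on its own), came out 13.5 kcal/mol too large. The barrier in electronic energy at B3LYP-D3/TZVP in the gas phase (above the separate reactants, each as the data set optimised it on its own) of channel 2 lies 10.5 kcal/mol above that of channel 1. Channel 1 has the lower barrier of the two channels told here.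

What of the energy between reactants and products? The reaction energy in electronic energy at B3LYP-D3/TZVP in the gas phase (between the molecules of the two sides, each as the data set optimised it on its own) on channel 1, -21.8 kcal/mol, and that on channel 2, -21.5 kcal/mol, are about the same.

What do the two saddle points look like, then? The charges are IAO charges and the bond orders are of Wiberg's kind, in the IAO basis, at B3LYP-D3(BJ)/def2-SVP on the data set's geometries. The transition state is central in both channels. How far have the forming and breaking bonds come on average? The mean share of their change in bond order that the three forming and breaking bonds have made at the transition state of channel 1, 58%, and that at the transition state of channel 2, 59%, are about the same. An average can hide an uneven spread, and the next thing to know is how evenly the three bonds share their change. The synchronicity at the transition state of channel 2, 0.66, is smaller than that at the transition state of channel 1, 0.86. Which bonds stand apart within each channel? At the transition state of channel 1, C7-C3 is further along than N4-C3. For channel 2, the calculation has two statements: C7-N9 is further along than C7-C3 at the transition state of channel 2, and C3-N9 is further along than C7-C3 at the transition state of channel 2.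

Bond orders say nothing on where the charge sits, so the atoms have to be asked one at a time. For the nitrogen that changes partners, channel 2 shows N9 with a charge of -0.44 e at the transition state of channel 2, and channel 1 shows N4 with a charge of -0.11 e at the transition state of channel 1. On the carbon that loses that nitrogen, the charge on C3 at the transition state of channel 1, 0.21 e, is more positive than that at the transition state of channel 2, 0.18 e. On the carbon that gains it, the charge on C7 at the transition state of channel 2, 0.02 e, is more negative than that at the transition state of channel 1, 0.20 e. Does the charge on C7 at the transition state go along with the barrier?

In this pair the lower barrier in electronic energy at B3LYP-D3/TZVP in the gas phase goes with the more positive charge on C7 at the transition state.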